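The forecaster saw the two drawn molecules, the product, the list of bonds that change, and the level and medium of the calculation. It saw no energy, no length and no bond order. The reaction is `C/[CH:1]=[CH:3]/[OH:4].N[N:6]=[CH2:2]>>C[CH:1]([N:6](N)[CH3:2])[CH:3]=[O:4]`, and partner A is `C/[CH:1]=[CH:3]/[OH:4]`, which bears C1, C3, O4 and H4, and partner B is `[CH2:2]=[N:6]N`, which bears C2 and N6. Read off the drawings, two bonds form and one breaks. C1-N6 forms between the methyl-bearing carbon of the enol and the doubly bonded nitrogen of the hydrazone. C2-H4 forms at the methylene end of the hydrazone. O4-H4 breaks at the hydroxyl group. In the drawn product C3-O4 rises to a double bond, while C1-C3 drops to a single bond and C2-N6 drops to a single bond. The six named atoms can close one ring, so all of this can be passed around a single cycle.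

The forecaster pictured a cyclic group transfer of the ene type, in which the hydroxyl hydrogen would cross the ring while carbon bonds to nitrogen. The forecaster judged the polarity to be mismatched, since it thought that both molecules would be nucleophilic at carbon. It reasoned that joining C1 to N6 could therefore draw on no strong push between the molecules, and that the step would have to rely on the hydrogen transfer and the cyclic array. The forecaster thought that the amino group on N6 would make C2 a more willing acceptor of hydrogen but would do nothing much for N6 as an electrophile. A strong new carbonyl group and a new carbon-nitrogen single bond were expected to make the step release energy, yet the forecaster argued that the mismatch would keep the barrier up. For the geometry it expected the carbon-nitrogen contact to be advanced though still stretched, and it expected the hydroxyl bond to be stretched with the hydrogen roughly midway to C2. The saddle point as a whole was expected to be central.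

Now the calculation, beginning with the geometry of the six-membered ring of reacting atoms. The optimised saddle point has a single imaginary frequency of 688i cm-1, and the path runs in one stage. The heavy-atom contact comes out as C1-N6 measuring 2.50 Å at the transition state, against C1-N6 measuring 1.46 Å at the product end of the path. The blind forecast of 2.00 Å for C1-N6 at the transition state was 0.50 Å too short. The hydroxyl bond starts with O4-H4 measuring 0.99 Å at the reactant end of the path and shows O4-H4 measuring 1.41 Å at the transition state. On this bond, the forecast of 1.25 Å for O4-H4 was 0.16 Å too short. The hydrogen's new bond is found as C2-H4 measuring 1.23 Å.

How far has each bond come? Here charges are IAO charges and bond orders are Wiberg bond orders in the IAO basis, at B3LYP-D3(BJ)/def2-SVP. By that count C2-H4 has covered 65% of the way to its product bond order at the transition state, O4-H4 has covered 63% of the way to its product bond order and C1-N6 has covered 26% of the way to its product bond order. In sequence, along the path C1-N6 lags behind C2-H4 and along the path C1-N6 lags behind O4-H4. The motion at the saddle point is shared out likewise: of the stretching of the three forming and breaking bonds in the imaginary mode, O4-H4 makes up 64%, and of the stretching of the three forming and breaking bonds in the imaginary mode, C1-N6 makes up 2%. Over all three bonds, the three forming and breaking bonds have made 51% of their change in bond order on average at the transition state. The blind forecast that the transition state would be central holds: the saddle point is central.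

The height of the barrier remains. For the energies, the level is ωB97M-V/def2-TZVP//B3LYP-D3(BJ)/def2-SVP in the gas phase and the energies are given in electronic energy, unless something else is named; a barrier is counted from the separated molecules. Two other functionals on the same geometries yield a 25.0 kcal/mol barrier in electronic energy above the separated molecules at B3LYP-D3(BJ)/def2-SVP in the gas phase and a 38.7 kcal/mol barrier in electronic energy above the separated molecules at M06-2X/def2-TZVP//B3LYP-D3(BJ)/def2-SVP in the gas phase. The reference value is a 38.0 kcal/mol barrier in electronic energy above the separated molecules at ωB97M-V/def2-TZVP//B3LYP-D3(BJ)/def2-SVP in the gas phase. Against that value, the blind forecast of 33.0 kcal/mol for the barrier in electronic energy above the separated molecules at ωB97M-V/def2-TZVP//B3LYP-D3(BJ)/def2-SVP in the gas phase was 5.0 kcal/mol too low.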